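`C[C:4]([CH:5]=[CH2:7])=[CH2:2].C[N:6]=[O:1]>>C[C:4]1=[CH:5][CH2:7][N:6](C)[O:1][CH2:2]1`

`C1CC1[C:4]([CH:5]=[CH2:7])=[CH2:2].C[N:6]=[O:1]>>C[N:6]1[CH2:7][CH:5]=[C:4](C2CC2)[CH2:2][O:1]1`

As drawn, from left to right, either reaction is a hetero-Diels-Alder reaction of a diene with a heterodienophile.

Same in the methyl member and the cyclopropyl member: the heterodienophile is nitrosomethane, `C[N:6]=[O:1]`, with its N6-O1 double bond and a methyl group on N6. Also the same is the diene skeleton: four carbons in a row, C2, C4, C5 and C7, with double bonds C4-C2 and C7-C5 joined by the single bond C5-C4. Two new bonds close the ring in each reaction: C7-N6 forms at one end of the diene and C2-O1 forms at the other. No link between atoms is lost as drawn. C4-C2 drops to a single bond, C7-C5 drops to a single bond, C5-C4 rises to a double bond and N6-O1 drops to a single bond.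

The one change sits on C4, an inner carbon of the diene: the methyl member carries a methyl group there, the cyclopropyl member a cyclopropyl group. C4 takes neither new bond itself; it is directly bonded to C2, which takes the new bond to O1. The methyl member gives `C[C:4]1=[CH:5][CH2:7][N:6](C)[O:1][CH2:2]1` and the cyclopropyl member gives `C[N:6]1[CH2:7][CH:5]=[C:4](C2CC2)[CH2:2][O:1]1`. Each holds a six-membered ring of O1, N6, C7, C5, C4 and C2, with a methyl group on N6 and the varied group on C4.

The zero of both barriers is the separated molecules; which barrier is the lower is said only for gaps over 1.0 kcal/mol; each structure is the one optimised at B3LYP-D3(BJ)/def2-SVP, whatever the level of its energy; the numbers compared are electronic energies in the gas phase. The barriers at M06-2X/def2-TZVP are 22.2 kcal/mol for the methyl member and 21.1 kcal/mol for the cyclopropyl member: the two lie 1.1 kcal/mol apart, and the cyclopropyl member has the lower barrier. At ωB97M-V/def2-TZVP the barrier is 22.5 kcal/mol for the methyl member and 21.6 kcal/mol for the cyclopropyl member; at 0.9 kcal/mol apart the two are too close to call. From M06-2X/def2-TZVP to ωB97M-V/def2-TZVP the methyl member's barrier moves by +0.3 kcal/mol and the cyclopropyl member's by +0.5 kcal/mol; taken as the cyclopropyl member's barrier less the methyl member's, the gap is -1.1 kcal/mol at M06-2X/def2-TZVP and -0.9 kcal/mol at ωB97M-V/def2-TZVP, a move of 0.2 kcal/mol. Taking the counted pairs of the class together, 527 pairs of 530 reactions, a single barrier moves by a median of 0.5 kcal/mol, the gap of a pair by a median of 0.2 kcal/mol, signs left aside; eight of ten gaps keep within 0.4 kcal/mol; the order that is called at M06-2X/def2-TZVP, in 379 pairs, stands at ωB97M-V/def2-TZVP in 361, is turned round in none and is too close to call in 18; the count holds this pair too. For a further pair of this class, take the gap at M06-2X/def2-TZVP as the estimate of the gap at ωB97M-V/def2-TZVP, usually to within 0.4 kcal/mol; against a gap's 0.2 kcal/mol, a barrier's own median move is 0.5 kcal/mol: twice as much or more; how true either level is lies outside these numbers. Here the gap moves by 0.2 kcal/mol and so lies within the 0.4 kcal/mol that eight of ten keep; the cyclopropyl member has the lower barrier at M06-2X/def2-TZVP; at ωB97M-V/def2-TZVP the two are too close to call.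

How often such an estimate holds was counted on some computed cases of the class; for further cases it may hold less often.

Each member's transition state is the exo one; the endo paths are not compared here.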